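The question is which bonds change in `COC(=O)C[N+:9]([BH3-:6])=[CH2:5]>>COC(=O)C[N:9]([BH2:6])[CH3:5]` and what barrier this step carries. As drawn, N9 bears a formal positive charge and has three neighbours: C5, a methylene end joined to it by a double bond; B6; and a methylene carbon that leads on to the methyl ester group. B6 bears a formal negative charge and three hydrogens, one of them H6. The step drawn here, read from left to right, is a hydride shift from boron to carbon in the Lewis adduct of a borane and an imine. The step starts from the Lewis adduct of the borane and the imine, and the B-N bond stays; the saddle point and the path are computed here for that adduct alone, in the gas phase. The B6-H6 bond breaks, and the H6-C5 bond forms at the methylene end. The C5-N9 bond drops to a single bond. In the product `[BH2:6][N:9]([CH3:5])CC(=O)OC`, C5 bears three hydrogens as a methyl group on N9, B6 bears two hydrogens, and both B6 and N9 are formally neutral. One level throughout, B3LYP-D3(BJ)/def2-SVP, gas phase, geometries and harmonic frequencies included; in this class one molecule passes through the saddle point; each barrier is taken from the reactant at its lowest located minimum. The zero-point energy is the vibrational energy left at absolute zero; the saddle point's share less the starting point's is added to the electronic barrier. The correction of -1.3 kcal/mol carries this step's electronic barrier, 27.9 kcal/mol, to the barrier with zero-point energy, 26.6 kcal/mol. 108 of this class's steps give a median correction of -1.4 kcal/mol; their middle four fifths span -1.7 kcal/mol to -0.9 kcal/mol; the step told here lies inside that range. Taking 1.4 kcal/mol off the electronic barrier of each of these steps gave the one with zero-point energy to within 0.5 kcal/mol in at least four cases in five: the margin to keep. Checked on this step itself: 26.5 kcal/mol from the rule, 26.6 kcal/mol from the calculation, a distance of 0.1 kcal/mol, inside the margin.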